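`C/[N:9]=[CH:1]/N.C=[CH:5][NH:4]N`

Which bonds have to be made and broken among C1, N4, C5 and N9 can be read from the reaction as drawn: `C/[N:9]=[CH:1]/N.C=[CH:5][NH:4]N>>C=[CH:5][N:9](C)[C@H:1](N)[NH:4]N`. Steps of two public data sets, computed anew, with the same pattern of forming, breaking and order-changing bonds between the same elements make up its class.

One reactant is a formamidine: C1 carries one hydrogen and an amino group and is double-bonded to N9, and N9 carries a methyl group. The other reactant is vinylhydrazine: C5 is the inner carbon of a vinyl group, with one hydrogen and a double bond to the methylene end, and it is attached to N4, which carries one hydrogen and a terminal amino group.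

Two bonds form and one breaks. C1-N4 forms and joins the two molecules. N9-C5 forms. N4-C5 breaks. In addition, C1-N9 drops to a single bond. At the saddle point the reacting atoms form a ring of four atoms, with C1, N4, C5 and N9 joined in that sequence. No hydrogen changes its atom, and the methyl group, both amino groups and the carbon-carbon double bond of the vinyl group stand in the product as they stand in the reactants.

The product is a single molecule in which the vinyl group is attached to N9 through C5. N9 now bears the methyl group, the vinyl group and C1. C1 is a stereocentre drawn with a defined configuration, bearing hydrogen, the amino group, N9 and N4. N4 now bears its hydrogen, the terminal amino group and C1.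

Gas phase, electronic energies, barriers from the separated molecules; the geometries come from B3LYP-D3(BJ)/def2-SVP. This step's barrier reads 58.0 kcal/mol at M06-2X/def2-TZVP and 57.4 kcal/mol at ωB97M-V/def2-TZVP, a move by -0.6 kcal/mol. The class's own record, 106 steps computed alike: a median move of -0.8 kcal/mol, eight of ten from -1.7 kcal/mol to 0.0 kcal/mol: this step lies inside that span. Add the class's median to a barrier at M06-2X/def2-TZVP: in eight of ten or more of these steps the sum lay within 0.9 kcal/mol of the barrier at ωB97M-V/def2-TZVP; on a next step of the class allow for as much. For this step too the sum came within the allowance: 57.2 kcal/mol, 0.2 kcal/mol from its barrier at ωB97M-V/def2-TZVP; without the median added the miss is 0.6 kcal/mol; this step is one of the 106 steps counted.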